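In `[Cl:2][C:5][Cl:6].C[Si](C)(C)C[C:8]#[C:1]C(F)(F)F>>C[Si](C)(C)C[C:8]1=[C:1](C(F)(F)F)[C@@:5]1([Cl:2])[Cl:6]`, two bonds have to be made, C5-C8 and C5-C1, and C8-C1 drops to a double bond. The three carbon atoms C5, C8 and C1 are the atoms that carry these changes. As drawn, from left to right, this step is an addition of a singlet carbene to an alkyne (a cyclopropene forms). The carbene `[Cl:2][C:5][Cl:6]` consists of three atoms: C5 and the two chlorine atoms Cl2 and Cl6, each joined to C5 by a single bond. As drawn, C5 has these two neighbours and carries no hydrogen. The alkyne `C[Si](C)(C)C[C:8]#[C:1]C(F)(F)F` has its triple bond between C8 and C1, and each of these two carbon atoms bears one group, a different one at each end. C1 bears a trifluoromethyl group, whose carbon holds three fluorine atoms. C8 bears a methylene group, and that methylene carbon is joined to the silicon atom of a trimethylsilyl group, with three methyl groups on silicon. Silicon thus stands two bonds away from C8. Neither C8 nor C1 carries a hydrogen. The two new bonds therefore end at two differently substituted carbon atoms: C5-C8 at the carbon with the methylene group, C5-C1 at the carbon with the trifluoromethyl group. The product `C[Si](C)(C)C[C:8]1=[C:1](C(F)(F)F)[C:5]1([Cl:2])[Cl:6]` holds a three-membered ring made of C5, C8 and C1. C8-C1 is the double bond of this ring, with the methylene group still on C8 and the trifluoromethyl group still on C1. C5 is the saturated ring carbon, with four neighbours: C8, C1, Cl2 and Cl6. Cl2 and Cl6 stand on C5 in the drawn reactant and in the drawn product alike. Counted around each atom, the neighbours of C5 go from two to four, while C8 and C1 each go from two to three, the new neighbour in each case being C5. Every atom of the two reactants is found in the product, and nothing leaves. The trimethylsilyl group and the three carbon-fluorine bonds are drawn the same on both sides, and the drawn change is confined to C5, C8 and C1. At B3LYP-D3(BJ)/def2-SVP in the gas phase: electronic energies, counted from the complex of the two partners; a bond's progress is the share made of its change in Wiberg bond order between the path's two ends. The step has a barrier of 4.4 kcal/mol and a reaction energy of -68.2 kcal/mol. The saddle point has C5-C8 at 2.12 Å (bond order 0.30) and C5-C1 at 2.57 Å (bond order 0.26). At the saddle point the two forming bonds have come 26% of their way on the mean; its class, 112 steps computed alike, has a median of 25%, with eight of ten from 19% to 36%: this step lies inside that span. Cut in two at their median reaction energy, -65.7 kcal/mol, these steps part so: the more downhill half has its saddle points at a median of 25%, the other half at 28%: in this class the bonds have come less far at the saddle points of the more downhill steps; this step is of the more downhill half. Three classes computed alike, in the order of their median reaction energies, each with that median and with the median of how far the bonds have come at its saddle points: this step's class, 112 steps: -65.7 kcal/mol, 25%; a 1,3-dipolar cycloaddition of a nitrile oxide to an alkene, 1,479 steps: -34.6 kcal/mol, 26%; a 1,5-shift of an acyl group between the two oxygens of an enol ester of a 1,3-dicarbonyl compound, 183 steps: +0.3 kcal/mol, 50%. Eight of ten or more of the steps of this step's class keep within 11 points of its median; allow for as much on a next step of the class; less far the more downhill that next step is. At the more reliable ωB97M-V/def2-TZVP the median reaction energy for the 1,3-dipolar cycloaddition of a nitrile oxide to an alkene would be about -45 kcal/mol in place of -34.6 kcal/mol.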